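The forecaster could see the two drawn structures, the list of bonds that change, and the name of the method. It could see no energy, no distance and no bond order. The open compound is `C/C=C(C)\C(O)=C(/N)O`, with labels `C/[CH:2]=[C:3](C)\[C:1](O)=[C:6](/N)O`, and the ring compound is `C[CH:2]1[C:6](N)(O)[C:1](O)=[C:3]1C`.

Reading the drawings is simple enough. The chain runs C2, C3, C1, C6, with double bonds at both ends of it. C6 carries the amino group and a hydroxyl group, C1 carries the other hydroxyl group, and C2 and C3 each carry a methyl group. C6-C2 forms, so a ring of four carbon atoms closes. C3-C2 drops to a single bond, and so does C1-C6. C1-C3 rises to a double bond. Nothing is cut loose along the way.

The forecaster reasoned that a four-membered ring should lie above the open conjugated chain in energy. It reasoned that the closure would therefore be a climb, and it expected the transition state to sit close to the ring compound. It expected the new bond to be fairly short there already. On the height of the climb, the forecaster argued that the amino and hydroxyl groups on C6 would polarize the chain. It thought that this would steady a transition state with some separation of charge, and that the barrier should come in somewhat under that of a bare chain of the same kind. It still expected the climb to be costly.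

Now to what the calculation gives, geometry before energy. On the course of the closure, the path runs in one stage. At the top of the path the calculation gives C6-C2 measuring 2.28 Å at the transition state, and in the closed ring it gives C6-C2 measuring 1.60 Å at the product end of the path. A word on definitions: the bond orders are of Wiberg's kind, in the IAO basis and the charges are IAO charges, at B3LYP-D3(BJ)/def2-SVP. The calculation gives a bond order of 0.41 for C6-C2 at the transition state, and C6-C2 has covered 43% of the way to its product bond order. Along the rest of the ring it finds a bond order of 1.17 for C1-C6, a bond order of 1.50 for C1-C3 and a bond order of 1.28 for C3-C2. How much charge separates between the two ends? The calculation puts 0.30 e on C6 at the reactant end of the path and -0.17 e on C2. At the top it puts 0.31 e on C6 at the transition state and -0.20 e on C2.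

For the energies, the level is M06-2X/def2-TZVP//B3LYP-D3(BJ)/def2-SVP in the gas phase and the energies are given in electronic energy, unless something else is named; a barrier is counted from the minimum at the reactant end of the path. The calculation gives a barrier of 47.5 kcal/mol in electronic energy above the minimum at the reactant end of the path at M06-2X/def2-TZVP//B3LYP-D3(BJ)/def2-SVP in the gas phase. For the ring compound against the open one it gives a reaction energy of 11.5 kcal/mol in electronic energy between the minima at the two ends of the path at M06-2X/def2-TZVP//B3LYP-D3(BJ)/def2-SVP in the gas phase.

That leaves the three items to be checked one by one. On the length of the new bond: the blind forecast of 2.10 Å for C6-C2 at the transition state came out 0.18 Å too short. On the place of the transition state along the path: the blind forecast that the transition state would be late does not hold: the transition state is central. On the barrier: the blind forecast of 36.0 kcal/mol for the barrier in electronic energy above the minimum at the reactant end of the path at M06-2X/def2-TZVP//B3LYP-D3(BJ)/def2-SVP in the gas phase came out 11.5 kcal/mol too low.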